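Which bonds change in `[CH2:7]=[NH+:9][CH2-:6].CO/[CH:3]=[CH:2]/C>>CO[C@H:3]1[CH2:6][NH:9][CH2:7][C@@H:2]1C`, and what correction does the barrier of this step carry?

The step drawn here, read from left to right, is a 1,3-dipolar cycloaddition of an azomethine ylide to an alkene.

Two bonds form, C7-C2 and C6-C3, and none breaks; C7-N9 drops to a single bond, and C2-C3 drops to a single bond. The ylide `[CH2:7]=[NH+:9][CH2-:6]` is a chain of three heavy atoms: C7 is a methylene end double-bonded to N9, N9 bears one hydrogen and the formal positive charge, and C6 is a methylene end with the formal negative charge. The alkene `C/[CH:2]=[CH:3]/OC` is drawn trans: C3 bears the methoxy group and one hydrogen, C2 the methyl group and one hydrogen. The transition state is endo, with the methyl group as reference, and in it the reacting atoms form a ring of five atoms. The product `CO[C@H:3]1[CH2:6][NH:9][CH2:7][C@@H:2]1C` is a neutral five-membered ring of four carbons and N9, with C2 and C3 now stereocentres.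

Harmonic frequencies, geometries and energies all come from B3LYP-D3(BJ)/def2-SVP; ideal gases, 1 atm each, 298.15 K; both barriers are heights above the separated molecules; throughout this class two molecules meet at the saddle point. Zero-point energy, thermal enthalpy and entropy all change on the way up; the first two changes, and minus the temperature times the third, make the electronic barrier a free energy of activation. The correction of +12.7 kcal/mol carries this step's electronic barrier, 2.1 kcal/mol, to the barrier in free energy, 14.8 kcal/mol. +12.0 kcal/mol is the entropy term by itself: where two molecules moved and turned freely, one unit does so at the saddle point, and the rest has become vibration. With 170 of the class's steps counted the median correction is +14.3 kcal/mol; four in five range from +13.3 kcal/mol to +15.2 kcal/mol; the step told here lies under that range. The electronic barrier of a further step, raised by 14.3 kcal/mol, estimates the barrier in free energy; the margin, 1.0 kcal/mol, was enough for at least four in five counted steps. Tried on this step: 2.1 kcal/mol and 14.3 kcal/mol add up to 16.4 kcal/mol; the calculation gives 14.8 kcal/mol: 1.6 kcal/mol off, outside the margin.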